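What do the nitrone and the alkyne in this step do to each other, bond by bond?

Read the groups off the drawing. In `C=CC[N+:3](=[CH2:8])[O-:2]`, N3 carries an allyl group, a methylene end C8 through a double bond, and O2 through a single bond; N3 bears the formal positive charge and O2 the formal negative one. In `CCO[C:6]#[CH:7]`, C6 and C7 share a triple bond; C6 carries an ethoxy group through its oxygen, and C7 carries one hydrogen. The whole step is written `C=CC[N+:3](=[CH2:8])[O-:2].CCO[C:6]#[CH:7]>>C=CC[N:3]1[CH2:8][CH:7]=[C:6](OCC)[O:2]1`. The step drawn here, read from left to right, is a 1,3-dipolar cycloaddition of a nitrone to an alkyne.

The product side holds one neutral molecule with a five-membered ring of N3, C8, C7, C6 and O2. Two bonds form: C8-C7 joins the methylene carbon to the hydrogen-bearing alkyne carbon, and O2-C6 joins the oxygen to the ethoxy-bearing carbon. No bond is gone from the drawing; C8-N3 drops to a single bond, and C7-C6, triple on the left, is a double bond in the ring. N3 and O2 carry no formal charge in the product. C6 now has two oxygens on it, the ring oxygen O2 and the ethoxy oxygen.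

Both levels are run on one set of geometries, from B3LYP-D3(BJ)/def2-SVP; the comparison is of electronic energies in the gas phase; reaction energies are differences between the separate, relaxed molecules of the two sides. The reaction energy of this step is -54.0 kcal/mol at B3LYP/def2-SVP, -59.5 kcal/mol at B3LYP-D3(BJ)/def2-SVP: a shift of -5.5 kcal/mol. Among the 416 steps counted for this class, the shift has its median at -6.9 kcal/mol; -8.7 kcal/mol to -5.4 kcal/mol holds eight of ten; this step is among those counted and lies inside that span. On a further step of the class, the reaction energy at B3LYP-D3(BJ)/def2-SVP is estimated as the one at B3LYP/def2-SVP less 6.9 kcal/mol; the margin is 1.8 kcal/mol, that span's farthest reach from its median; the margin is on the shift between the two levels alone, not on how accurate either level is. Applied to this step, the rule turns -54.0 kcal/mol into -60.9 kcal/mol (less 6.9 kcal/mol); the value computed at B3LYP-D3(BJ)/def2-SVP is -59.5 kcal/mol; the difference, 1.4 kcal/mol, is inside the margin.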